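A forecaster working blind could see the structures, the bonds that change and the conditions of the calculation, and could see none of its numbers. The reaction as drawn is `c1(C#Cc2ccccc2)cc2c(n(cn2)C)[n:2]c1.C[CH2:8][Br:6]>>c1c(C#Cc2cc3ncn(C)c3[n+:2]([CH2:8]C)c2)cccc1.[Br-:6]`. The change drawn is a displacement of halide from an alkyl halide by a pyridine-type nitrogen. The substrate carries a phenylethynyl group on the six-membered ring that holds N2, and that ring is fused to a five-membered ring with a methyl group on nitrogen. C8 is the methylene carbon of the bromoethane, bonded to Br6. The bond N2-C8 forms and C8-Br6 breaks, so two neutral reactants give a cation and bromide.

The forecaster reasoned that N2 would attack C8 from the back as bromide left. The forecaster argued that only the attraction between the developing cation and bromide should offset the growing separation of charge. It reasoned that the fused imidazole ring would donate electron density to N2 and help spread the positive charge. The forecaster expected the polarisable alkynyl and phenyl system to stabilise that charge as well. The forecaster judged that these effects would ease the barrier. Against this, the forecaster thought that the methyl group of the ethyl end would hinder backside attack at C8, and that the methyl group on the neighbouring ring nitrogen would add to the hindrance. The forecaster reasoned that the climb should include the loss of the weak contacts between the two reactants. The forecaster pictured a transition state with C8-Br6 clearly stretched and N2-C8 substantially formed, and it reasoned that N2-C8 should remain longer there than in the product.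

The source of structures and energies is OrbMol v2, which is a neural network potential. Barriers start from the complex of both partners, in gas-phase free energy (Grimme's treatment of low modes, 298 K, 1 atm), except where stated. For this step the calculation gives a barrier of 39.0 kcal/mol. The blind forecast of 29.0 kcal/mol for the barrier ended up 10.0 kcal/mol too low. The path was followed from a single initial conformer.

The structure of the saddle point comes next. The charges and the Wiberg bond orders stem from GFN2-xTB. Around C8 the computed geometry shows an angle N2-C8-Br6 of 163° at the transition state. The two changing bonds carry an N2-C8 bond order of 0.36 at the saddle point and a C8-Br6 bond order of 0.50. On the bromine side of C8, the computed structures show C8-Br6 measuring 1.96 Å at the reactant end of the path and a C8-Br6 distance of 2.56 Å at the saddle. The forecast of 2.50 Å for C8-Br6 proved 0.06 Å too short. On the nitrogen side, the geometries have N2-C8 at 1.49 Å at the product end and an N2-C8 distance of 1.95 Å at the saddle point. The guess of 2.05 Å for N2-C8 lay 0.10 Å too long. The potential mimics ωB97M-V with def2-TZVPD.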